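Look at the board with me: `COCc1cccc([C:8]#[N+:1][S-:7])c1.Cl[C:9]#[CH:4]>>COCc1cccc(-[c:8]2[n:1][s:7][cH:4][c:9]2Cl)c1`. What has to be made, and what has to be broken? Two bonds form, C8-C9 and S7-C4. Nothing is broken outright: every link drawn on the left is still there on the right, and what changes is the order of two of them. C8-N1 is a triple bond on the left and a ring bond on the right. C9-C4 is likewise a triple bond on the left and a ring bond on the right.

Now read the partners atom by atom. On one side you have a chain of three atoms, C8, N1 and S7, drawn with a plus on N1 and a minus on S7. C8 carries a benzene ring, and that ring has a methoxymethyl group at the meta position. Does that group take part? None of its bonds changes, so you carry it through the step untouched. On the other side you have an alkyne of two carbons: C9 bears the chlorine and C4 bears the hydrogen.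

Where do the ends of the chain go? C8 joins C9 and S7 joins C4, so the two ends of the chain meet the two ends of the alkyne and a ring closes. Walk round it: C8, N1, S7, C4, C9, and back to C8. The product has a five-membered ring with nitrogen and sulfur side by side. And the substituents? The chlorine stays on C9, adjacent to C8 with its benzene ring, and the hydrogen stays on C4, adjacent to S7. And the plus and the minus? The product is drawn with neither. The whole change is one step, with one saddle point between the partners and the product. How high is the climb to it?

No structure was relaxed in a solvent: each number there rests on single points at the gas-phase geometries and is set against the gas phase; energies are electronic, at B3LYP-D3(BJ)/def2-SVP, the barrier counted from the complex of the two partners; 0.5 kcal/mol or less counts as about the same. The calculation finds for this step a barrier of 15.8 kcal/mol in the gas phase. Acetonitrile raises the barrier by 0.2 kcal/mol in the conductor-like model and lowers it by 0.1 kcal/mol in SMD: both count as about the same as in the gas phase. Toluene leaves the barrier unchanged to the tenth of a kcal/mol in the conductor-like model and raises it by 0.2 kcal/mol in SMD: both count as about the same as in the gas phase. Between the two solvents in the conductor-like model the barrier differs by 0.2 kcal/mol, which counts as about the same. By charge is meant the IAO charge. The labelled atoms are, as drawn, C8, N1 and S7 of the chain and C9 and C4 of the alkyne: at them C8-C9 and S7-C4 form, and C8-N1 and C9-C4 go from triple bonds to ring bonds. The labelled atoms bear about as much charge, whatever its sign, at the transition state as at the reactant end of the path. Of every 100 steps computed alike whose labelled atoms bear about as much charge, signs aside, at the transition state, acetonitrile in the conductor-like model lowers the barrier in 46, leaves it about the same in 36 and raises it in 18: this step is one of the 36 with about the same barrier; in SMD acetonitrile leaves this step's barrier about the same.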